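On seeing `N/[N:5]=[C:7](\O)[CH:2](N)[CH:1]=O` beside `N/[CH:2]=[C:7](\O)[N:5](N)[CH:1]=O`, the forecaster thought of a formyl group that walks from carbon to nitrogen. The drawn structures say what has to happen. C1 is the formyl carbon and is joined to C2, which also bears an amino group. C2 is joined to C7, the carbon with the hydroxyl group, and C7 is doubly bonded to N5. In the product the formyl carbon stands on N5, and the double bond lies between C7 and C2.

What would such a shift cost, and what would its saddle point look like? The forecaster reasoned that an acyl group could migrate through a bridged arrangement. It reasoned that the carbonyl could take up electron density from the lone pair on nitrogen while the old bond to carbon gave way. The forecaster argued that the amino group on C2 would help as C1 departs, and that the hydroxyl group on C7 would support the new double bond. Even so, the forecaster judged that cutting a carbon-carbon single bond in a neutral molecule would be costly, and it expected the barrier to be set accordingly. The forecaster assumed that both partial bonds would be stretched at the bridged geometry. It expected the driving force to be small and therefore the saddle point to lie in the middle of the path. The new bond to nitrogen should, in the forecaster's view, be somewhat the shorter of the two, since the forecaster thought of nitrogen as the smaller atom.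

A sceptic wants the geometry before any energy. What ring do the reacting atoms make at the saddle point? In the calculation it is a ring of four atoms: C1, C2, C7 and N5. How close has C1 come to N5 there? The optimised saddle point has a C1-N5 distance of 1.60 Å at the transition state, against a C1-N5 distance of 1.38 Å at the product end of the path. For this contact, the blind forecast of 1.95 Å for C1-N5 at the transition state came out 0.35 Å too long. And how much has the old bond given way? It starts from a C2-C1 distance of 1.52 Å at the reactant end of the path and reaches a C2-C1 distance of 1.87 Å at the transition state. The forecast of 2.02 Å for C2-C1 came out 0.15 Å too long, which counts as a hit.

Lengths alone do not tell how much bonding is left, and a convention is needed for that: the bond orders are of Wiberg's kind, in the IAO basis and the charges are IAO charges, at B3LYP-D3(BJ)/def2-SVP. The migrating carbon is held by a bond order of 0.71 for C1-N5 at the transition state and a bond order of 0.57 for C2-C1. The frame it crosses shows a bond order of 1.11 for C2-C7 and a bond order of 1.47 for C7-N5. Measured against the whole change, C1-N5 has made 60% of its change in bond order, while C2-C1 has made 41% of its change in bond order. On average the two forming and breaking bonds stand at 51% of their change in bond order. Where on the path does that put the saddle point? The blind forecast that the transition state would be central holds: the saddle point is central.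

Does charge move as the group crosses? The nitrogen goes from N5 with a charge of -0.24 e at the reactant end of the path to N5 with a charge of -0.08 e at the transition state. The carbon that is left goes from C2 with a charge of -0.07 e at the reactant end of the path to C2 with a charge of -0.17 e at the transition state.

Now the energies, and their convention must be fixed beforehand: unless something else is named, an energy here is an electronic energy at ωB97M-V/def2-TZVP on geometries from B3LYP-D3(BJ)/def2-SVP in the gas phase, and a barrier is counted from the minimum at the reactant end of the path. What separates the two ends? Computed between them is a reaction energy of -0.4 kcal/mol in electronic energy between the minima at the two ends of the path at ωB97M-V/def2-TZVP//B3LYP-D3(BJ)/def2-SVP in the gas phase. How high is the climb, and does it depend on the functional? On the geometry's own functional the molecule faces a barrier in electronic energy above the minimum at the reactant end of the path at B3LYP-D3(BJ)/def2-SVP in the gas phase that comes to 40.8 kcal/mol. A second functional yields a barrier in electronic energy above the minimum at the reactant end of the path at M06-2X/def2-TZVP//B3LYP-D3(BJ)/def2-SVP in the gas phase that comes to 41.6 kcal/mol. The value to be judged is a barrier in electronic energy above the minimum at the reactant end of the path at ωB97M-V/def2-TZVP//B3LYP-D3(BJ)/def2-SVP in the gas phase that comes to 41.4 kcal/mol. Against that figure, the blind forecast of 38.0 kcal/mol for the barrier in electronic energy above the minimum at the reactant end of the path at ωB97M-V/def2-TZVP//B3LYP-D3(BJ)/def2-SVP in the gas phase came out 3.4 kcal/mol too low.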